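Start with what hangs on the reacting atoms in `C=C/[CH:1]=[N+:3](/C)[CH2-:9].C[Se][CH:6]=[CH2:4]>>C=C[C@H:1]1[N:3](C)[CH2:9][CH2:4][C@@H:6]1[Se]C`: a vinyl group sits on C1, a methyl group on N3 and a methylseleno group on C6, while C9 and C4 are plain methylene ends. The step drawn here, read from left to right, is a 1,3-dipolar cycloaddition of an azomethine ylide to an alkene.

The left side holds two molecules. The first, `C=C/[CH:1]=[N+:3](\[CH2-:9])C`, is an open chain with both formal charges on it: C1 carries one hydrogen and a double bond to N3, N3 has the plus charge, and a single bond joins N3 to C9, which has the minus charge. The second, `[CH2:4]=[CH:6][Se]C`, is methyl vinyl selenide, with a double bond between C6 and C4 and one hydrogen on C6. The right side holds one neutral molecule, `C=C[C@@H:1]1[C@@H:6]([Se]C)[CH2:4][CH2:9][N:3]1C`, built on a saturated ring of five atoms, four carbons and one nitrogen, running C1, N3, C9, C4, C6. C1-C6 and C9-C4 are the new bonds. C1-N3 drops to a single bond, and C6-C4 drops to a single bond. C1 and C6 are now stereocentres, each with one hydrogen, and the product is drawn with a defined configuration at both.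

All energies are electronic energies in the gas phase; the geometries come from B3LYP-D3(BJ)/def2-SVP and stay the same at both levels; a reaction energy is the difference between the separate, relaxed molecules of the two sides. From M06-2X/def2-TZVP to ωB97M-V/def2-TZVP this step's reaction energy goes from -62.8 kcal/mol to -68.5 kcal/mol: a shift of -5.7 kcal/mol. For this class (449 counted steps), the shift has a median of -4.5 kcal/mol, eight of ten from -5.3 kcal/mol to -3.6 kcal/mol; among those counted, this step lies under that span. As to a further step of the class, take 4.5 kcal/mol off its reaction energy at M06-2X/def2-TZVP to estimate the one at ωB97M-V/def2-TZVP, allowing 0.9 kcal/mol, as far as that span reaches from the median; the margin is on the shift between the two levels alone, not on how accurate either level is. This step by the rule: -62.8 kcal/mol less 4.5 kcal/mol comes to -67.3 kcal/mol; the calculation at ωB97M-V/def2-TZVP has -68.5 kcal/mol; 1.2 kcal/mol apart, outside the margin.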